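The ring of atoms in which the bonds change has five members, and the reaction as drawn carries their labels: `[CH:7]#[N+:8][NH-:4].c1cc([C:2]#[CH:6])ccn1>>c1cc(-[c:2]2[nH:4][n:8][cH:7][cH:6]2)ccn1`. The step drawn here, read from left to right, is a 1,3-dipolar cycloaddition of a nitrile imine to an alkyne. Two molecules stand on the left. The first, `[CH:7]#[N+:8][NH-:4]`, is the parent nitrile imine, a chain of three heavy atoms in the order C7, N8, N4. C7 and N8 share a triple bond, N8 has a formal positive charge, and N4 has a formal negative charge. C7 and N4 each carry one hydrogen. The second molecule, `[CH:6]#[C:2]c1ccncc1`, is a pyridine with a terminal alkyne on the ring carbon opposite the ring nitrogen. C2 is the alkyne carbon attached to the pyridine ring, and C6 is the terminal alkyne carbon, which carries one hydrogen. One molecule stands on the right: `c1cc(-[c:2]2[cH:6][cH:7][n:8][nH:4]2)ccn1`, a pyrazole with the pyridine ring on C2 and no formal charges. Two bonds form. C7-C6 is a new bond between the carbon of the nitrile imine and the terminal alkyne carbon. N4-C2 is a new bond between the hydrogen-bearing nitrogen and the alkyne carbon attached to the pyridine ring. No bond between the labelled atoms is gone. C7-N8 and C6-C2, triple on the left, are double bonds in a Kekulé drawing of the pyrazole. Each reaction energy is the difference between the separate, relaxed molecules of the two sides: what the product side has, less what the reactant side has; the class is one in which two molecules become one; a single level serves throughout, B3LYP-D3(BJ)/def2-SVP in the gas phase, for geometries and harmonic frequencies too. In electronic energy the reaction energy is -111.0 kcal/mol, with zero-point energy -103.9 kcal/mol: this step's correction comes to +7.1 kcal/mol. Zero-point energy is what vibrations hold even at absolute zero; where two molecules join, part of their translation and rotation turns into new vibrations, which add to the product side's zero-point energy. Class aside, over 22,029 computed steps in which two molecules become one, none larger than 28 non-hydrogen atoms, the corrections have their median at +4.5 kcal/mol; +3.4 kcal/mol to +5.6 kcal/mol holds four in five; for a step whose class is not counted, that gives: electronic reaction energy plus 4.5 kcal/mol, margin 1.1 kcal/mol. That count is mostly of cycloadditions, though, and a whole class of any kind can lie outside its margin. For the 384 steps counted in this class alone the correction has a median of +5.8 kcal/mol and spans +5.3 kcal/mol to +7.0 kcal/mol in four cases of five; this step's own correction lies over that range. To estimate the reaction energy with zero-point energy of a further step of this class, add 5.8 kcal/mol to its electronic reaction energy and allow 1.2 kcal/mol, as far as that range reaches from the median; neither margin says how accurate a reaction energy is at this level: each measures the spread of the correction. For this step the count of molecules alone leads to -106.5 kcal/mol, the calculation to -103.9 kcal/mol: a gap of 2.6 kcal/mol, outside the count's margin of 1.1 kcal/mol. Worked with the class's median, -111.0 kcal/mol plus 5.8 kcal/mol comes to -105.2 kcal/mol, 1.3 kcal/mol from the computed -103.9 kcal/mol, outside the class's margin of 1.2 kcal/mol; of the two the class's rule lands nearer.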